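Start with what sits on the reacting atoms, and you need nothing but the drawing: `CO[c:4]1o[cH:5][cH:2][cH:8]1.N#Cc1cccc([CH:3]=[O:9])c1>>CO[C@@:4]12O[C@@H:5]([CH:2]=[CH:8]1)[C@@H:3](c1cccc(C#N)c1)[O:9]2`. What do you see at the ends of the five-membered ring? C4 carries the methoxy group and is bonded to the ring oxygen, while C5, on the other side of that oxygen, carries a hydrogen. And the partner? C3 is the aldehyde carbon, double-bonded to O9 and attached to a benzene ring that bears the cyano group.

Which bonds must change? C5-C3 and C4-O9 are new bonds. C3-O9 drops to a single bond, C5-C2 and C8-C4 drop to single bonds, and C2-C8 rises to a double bond. In the product, C4 holds three oxygen atoms: the methoxy oxygen, the ring oxygen and O9.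

The step drawn here, read from left to right, is a hetero-Diels-Alder reaction of a diene with a heterodienophile.

The saddle point and the minima on both sides were optimised at B3LYP-D3(BJ)/def2-SVP, in the gas phase. Every other level you meet today is a single point on those structures. At that saddle point the reacting atoms form a ring of six atoms, and its shape is endo. So what is open? How high is the barrier, and how far does the number differ from level to level?

The setting, unless another is named: electronic energy, B3LYP-D3(BJ)/def2-SVP, the gas phase, with a barrier measured from the separated molecules. On that footing, the step has a barrier of 12.0 kcal/mol at B3LYP-D3(BJ)/def2-SVP in the gas phase, in electronic energy, above the separated molecules.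

Now the single points, one at a time. Keep the method of the geometry and swap its basis set, and the calculation gives a barrier of 10.6 kcal/mol at B3LYP-D3(BJ)/6-31G(d)//B3LYP-D3(BJ)/def2-SVP in the gas phase, in electronic energy, above the separated molecules. A second method gives a barrier of 15.4 kcal/mol at M06-2X/def2-TZVP//B3LYP-D3(BJ)/def2-SVP in the gas phase, in electronic energy, above the separated molecules. Then comes a barrier of 13.2 kcal/mol at ωB97M-V/def2-TZVP//B3LYP-D3(BJ)/def2-SVP in the gas phase, in electronic energy, above the separated molecules. The last method appears with two basis sets. One of them gives a barrier of 14.3 kcal/mol at ωB97X-D/6-311+G(d,p)//B3LYP-D3(BJ)/def2-SVP in the gas phase, in electronic energy, above the separated molecules. The other gives a barrier of 16.4 kcal/mol at ωB97X-D/def2-TZVP//B3LYP-D3(BJ)/def2-SVP in the gas phase, in electronic energy, above the separated molecules.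

What about the product against the reactants? The geometry's own level gives a 0.4 kcal/mol reaction energy at B3LYP-D3(BJ)/def2-SVP in the gas phase, in electronic energy, between the separate, relaxed molecules of the two sides. The swapped basis set gives a -1.6 kcal/mol reaction energy at B3LYP-D3(BJ)/6-31G(d)//B3LYP-D3(BJ)/def2-SVP in the gas phase, in electronic energy, between the separate, relaxed molecules of the two sides. Next you have a -2.2 kcal/mol reaction energy at M06-2X/def2-TZVP//B3LYP-D3(BJ)/def2-SVP in the gas phase, in electronic energy, between the separate, relaxed molecules of the two sides. After it stands a -4.9 kcal/mol reaction energy at ωB97M-V/def2-TZVP//B3LYP-D3(BJ)/def2-SVP in the gas phase, in electronic energy, between the separate, relaxed molecules of the two sides. The final pair consists of a -1.9 kcal/mol reaction energy at ωB97X-D/6-311+G(d,p)//B3LYP-D3(BJ)/def2-SVP in the gas phase, in electronic energy, between the separate, relaxed molecules of the two sides and a 0.1 kcal/mol reaction energy at ωB97X-D/def2-TZVP//B3LYP-D3(BJ)/def2-SVP in the gas phase, in electronic energy, between the separate, relaxed molecules of the two sides.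

Back to the barrier: how far does each single point lie from the geometry's own level? Take them in the same order. To begin with, in electronic energy in the gas phase, the change from B3LYP-D3(BJ)/def2-SVP to B3LYP-D3(BJ)/6-31G(d)//B3LYP-D3(BJ)/def2-SVP lowers the barrier, counted from the separated molecules, by 1.4 kcal/mol. Next, in electronic energy in the gas phase, the change from B3LYP-D3(BJ)/def2-SVP to M06-2X/def2-TZVP//B3LYP-D3(BJ)/def2-SVP raises the barrier, counted from the separated molecules, by 3.4 kcal/mol. For the third single point, in electronic energy in the gas phase, the change from B3LYP-D3(BJ)/def2-SVP to ωB97M-V/def2-TZVP//B3LYP-D3(BJ)/def2-SVP raises the barrier, counted from the separated molecules, by 1.2 kcal/mol. With the last method, in electronic energy in the gas phase, the change from B3LYP-D3(BJ)/def2-SVP to ωB97X-D/6-311+G(d,p)//B3LYP-D3(BJ)/def2-SVP raises the barrier, counted from the separated molecules, by 2.3 kcal/mol. And with its other basis set, in electronic energy in the gas phase, the change from B3LYP-D3(BJ)/def2-SVP to ωB97X-D/def2-TZVP//B3LYP-D3(BJ)/def2-SVP raises the barrier, counted from the separated molecules, by 4.4 kcal/mol.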